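How high is the barrier of this step, and how far does the number differ from one level of theory to the next?

Let us begin with the structures: `CC(C)[S@:8]([CH2:9][CH:5]=[CH2:1])=[N:3]C(=O)C(F)(F)F>>CC(C)[S:8][N:3](C(=O)C(F)(F)F)[CH2:1][CH:5]=[CH2:9]`. On the left, S8 carries an isopropyl group, the allyl chain through C9 and a double bond to N3, and N3 bears a trifluoroacetyl group. The allyl chain ends in C1, the terminal carbon of the double bond C1-C5. On the right, S8 keeps its isopropyl group and stays bonded to N3, N3 also holds C1 and the trifluoroacetyl group, and the double bond lies between C5 and C9. So C1-N3 forms and C9-S8 breaks. C5-C9 rises to a double bond, and C1-C5 and N3-S8 each drop to a single bond.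

The step drawn here, read from left to right, is a [2,3] rearrangement of an allyl sulfilimine to an N-allyl sulfenamide.

The saddle point and the minima on both sides were optimised at B3LYP-D3(BJ)/def2-SVP, and every other level is a single point on those geometries. How high is the barrier at the geometries' own level? What does each other level give for the barrier and the reaction energy, and how far does each barrier stand from that first number?

Here the level is B3LYP-D3(BJ)/def2-SVP in the gas phase, energies are told in electronic energy and a barrier is measured from the reactant at its lowest located minimum, save where something else is named. The calculation places the saddle point at a barrier of 15.4 kcal/mol in electronic energy above the reactant at its lowest located minimum at B3LYP-D3(BJ)/def2-SVP in the gas phase. For the step as a whole it yields a -21.8 kcal/mol reaction energy in electronic energy between the reactant and the product, each at its lowest located minimum at B3LYP-D3(BJ)/def2-SVP in the gas phase.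

Take PBE0-D3(BJ)/def2-SVP next, which keeps the basis set of the geometries. This single point gives a barrier of 18.6 kcal/mol in electronic energy above the reactant at its lowest located minimum at PBE0-D3(BJ)/def2-SVP//B3LYP-D3(BJ)/def2-SVP in the gas phase. The step as a whole comes to a -21.5 kcal/mol reaction energy in electronic energy between the reactant and the product, each at its lowest located minimum at PBE0-D3(BJ)/def2-SVP//B3LYP-D3(BJ)/def2-SVP in the gas phase. As for the shift, from B3LYP-D3(BJ)/def2-SVP to PBE0-D3(BJ)/def2-SVP//B3LYP-D3(BJ)/def2-SVP the barrier, counted from the reactant at its lowest located minimum, rises by 3.2 kcal/mol; both barriers are in electronic energy in the gas phase.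

What does PBE0-D3(BJ)/def2-TZVP make of the same saddle point, with that functional and another basis set? The calculation arrives at a barrier of 23.0 kcal/mol in electronic energy above the reactant at its lowest located minimum at PBE0-D3(BJ)/def2-TZVP//B3LYP-D3(BJ)/def2-SVP in the gas phase. The step as a whole stands at a -13.0 kcal/mol reaction energy in electronic energy between the reactant and the product, each at its lowest located minimum at PBE0-D3(BJ)/def2-TZVP//B3LYP-D3(BJ)/def2-SVP in the gas phase. Here from B3LYP-D3(BJ)/def2-SVP to PBE0-D3(BJ)/def2-TZVP//B3LYP-D3(BJ)/def2-SVP the barrier, counted from the reactant at its lowest located minimum, rises by 7.6 kcal/mol; both barriers are in electronic energy in the gas phase.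

Now turn to M06-2X/def2-TZVP. Its single point gives a barrier of 25.0 kcal/mol in electronic energy above the reactant at its lowest located minimum at M06-2X/def2-TZVP//B3LYP-D3(BJ)/def2-SVP in the gas phase. For the step as a whole there is a -16.0 kcal/mol reaction energy in electronic energy between the reactant and the product, each at its lowest located minimum at M06-2X/def2-TZVP//B3LYP-D3(BJ)/def2-SVP in the gas phase. Measured against the starting number, from B3LYP-D3(BJ)/def2-SVP to M06-2X/def2-TZVP//B3LYP-D3(BJ)/def2-SVP the barrier, counted from the reactant at its lowest located minimum, rises by 9.6 kcal/mol; both barriers are in electronic energy in the gas phase.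

That leaves ωB97X-D/6-311+G(d,p), the one level here with a basis set of its own. The saddle point comes out with a barrier of 22.9 kcal/mol in electronic energy above the reactant at its lowest located minimum at ωB97X-D/6-311+G(d,p)//B3LYP-D3(BJ)/def2-SVP in the gas phase. The step as a whole has a -19.0 kcal/mol reaction energy in electronic energy between the reactant and the product, each at its lowest located minimum at ωB97X-D/6-311+G(d,p)//B3LYP-D3(BJ)/def2-SVP in the gas phase. Finally, from B3LYP-D3(BJ)/def2-SVP to ωB97X-D/6-311+G(d,p)//B3LYP-D3(BJ)/def2-SVP the barrier, counted from the reactant at its lowest located minimum, rises by 7.5 kcal/mol; both barriers are in electronic energy in the gas phase.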